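`CS[C:4]([O:9][CH2:1][C:5](C(F)(F)F)=[CH2:6])=[S:8]>>CS[C:4](=[O:9])[S:8][CH2:6][C:5](C(F)(F)F)=[CH2:1]`

`COC[C:5](=[CH2:6])[CH2:1][O:9][C:4](SC)=[S:8]>>COC[C:5]([CH2:6][S:8][C:4](SC)=[O:9])=[CH2:1]`

Taken from left to right as drawn, the one reaction is a [3,3] rearrangement of an O-allylic thiono compound to the S-allylic thiolo compound, drawn as one step and so is the other.

The one change between the two structures is the group on C5: a trifluoromethyl group in the trifluoromethyl member, a methoxymethyl group in the methoxymethyl member. On the left-hand side of each reaction stands one molecule. Its C4 carries a methylthio group, a double bond to S8 and a single bond to O9, and O9 is tied through the methylene C1 to C5, which has a double bond to the end methylene C6. On the right-hand side stands an isomer of that molecule. Its new bond is S8-C6, and O9-C1 is gone. There C4-O9 is a double bond and S8-C4 a single one, C1-C5 is a double bond and C5-C6 a single one. All of this is the same in both members. The changed group sits on C5 on both sides, on an atom whose own bonds change: C1-C5 and C5-C6 are its two bonds along the chain. C5 stands next to C1, which loses its bond to O9, and next to C6, which gains its bond to S8. In both members a carbon of the group is the atom bonded to C5.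

Two reaction energies within 1.0 kcal/mol of each other are too close to call; otherwise the more negative one is named as the lower; a reaction energy is, for both members, the difference between the reactant and the product, each at its lowest located minimum, left-hand side subtracted from right-hand side; the level B3LYP-D3(BJ)/def2-SVP and the gas phase are common to the four reaction energies; the same structures, optimised at B3LYP-D3(BJ)/def2-SVP, are used for both kinds of energy, and the harmonic frequencies come from that level; the conditions behind a free energy are an ideal gas at 1 atm for each molecule, and 298.15 K.

The trifluoromethyl member has a reaction energy of -14.5 kcal/mol in electronic energy, the methoxymethyl member one of -12.9 kcal/mol; the difference comes to 1.6 kcal/mol, and the lower value belongs to the trifluoromethyl member.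

The trifluoromethyl member's reaction energy in free energy amounts to -15.5 kcal/mol, the methoxymethyl member's to -16.0 kcal/mol; neither is named as the lower, since 0.5 kcal/mol is too close to call.

The difference, the methoxymethyl member's reaction energy less the trifluoromethyl member's, is what a formal exchange would cost or give: the methoxymethyl member's reaction forwards together with the trifluoromethyl member's backwards.

From electronic energy to free energy, -1.0 kcal/mol is the shift of the trifluoromethyl member's reaction energy and -3.1 kcal/mol that of the methoxymethyl member's; with its sign, the difference is +1.6 kcal/mol before and -0.5 kcal/mol after the change, 2.1 kcal/mol apart.

For this class the count runs over 143 pairs, which draw on 121 reactions: a pair's difference changes by a median of 0.5 kcal/mol, against 0.8 kcal/mol for a reaction energy alone, both as sizes; in eight pairs out of ten the change is 1.2 kcal/mol or less; of 64 pairs with a lower member in electronic energy, that member is still the lower in free energy in 47, the other one in 1, and the call is too close in 16; that count includes this pair.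

Looking ahead to the next pair of this class, the difference in electronic energy serves as the estimate in free energy, to within 1.2 kcal/mol eight times out of ten; the lower member stays the lower in 47 of 64 pairs that can be ranked; for a single reaction energy the median shift is 0.8 kcal/mol, above the difference's 0.5 kcal/mol yet under two times that; agreement between the two settings is counted; the accuracy of the harmonic treatment is a separate matter.

Carried over unchanged, this pair's difference would be off by 2.1 kcal/mol, outside the 1.2 kcal/mol allowed; the trifluoromethyl member lies lower in electronic energy, while in free energy no lower member can be named.

How often such an estimate holds was counted on some computed cases of the class; for further cases it may hold less often.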